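Let us put on the board what the forecaster had and what it lacked. It had the two drawn structures, the list of bonds that change, the method and the medium. It had no energy, no distance and no bond order from the calculation.

The structures first. The reactant is `C[c:8]1[n:9][n:7][c:5](N)[nH:1]1`, a ring of five atoms: N1, C5, N7, N9 and C8. C8 carries the methyl group, C5 the amino group, N1 the ring hydrogen. The product is `[H]/[N:1]=[C:5](\N)[N:7]1[N:9]=[C:8]1C`. In it N7, N9 and C8 make a ring of three atoms, and C5 stands outside that ring, still attached to N7 and to its amino group. Two bonds are redrawn. N1-C8 breaks. C8-N7 forms. The reacting atoms N1, C5, N7 and C8 make up a ring of four atoms at the transition state. On the drawing N1-C5 rises to a double bond.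

Now the reasoning from the structures alone. The forecaster reasoned that the five-membered ring would be well stabilised by delocalisation, and that the methyl and amino groups would do little to help C8 move. The forecaster judged that the three-membered ring would be a costly thing to make, and that the conjugation won in the fragment around C5 would not pay for it. From this the forecaster concluded that the step should run strongly upward in energy. It reasoned that the transition state should then look like the product, with the new bond substantially made and the old one largely cut. For the distances the forecaster expected the new bond to be still longer than its final single-bond value, and it expected the old bond to be stretched well beyond its length in the ring. The barrier was expected to be very high.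

We turn to the calculation, geometry before energy. At the ends of the path we find N1-C8 at 1.38 Å at the reactant end of the path and C8-N7 at 1.40 Å at the product end of the path. At the saddle point the calculation gives lengths of 1.87 Å for C8-N7 and 2.04 Å for N1-C8 at the transition state. How far has each bond come? A word on terms: by bond order is meant the Wiberg bond order in the IAO basis, by charge the IAO charge, at B3LYP-D3(BJ)/def2-SVP. The calculation gives a bond order of 0.32 for N1-C8 at the transition state and a bond order of 0.47 for C8-N7. In terms of progress, N1-C8 stands at 73% of its change in bond order, while C8-N7 stands at 45% of its change in bond order. As for the sequence, along the path N1-C8 changes before C8-N7, and the path has a single stage. For the pair, the two forming and breaking bonds have made 59% of their change in bond order on average at the transition state.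

Where does the charge sit while C8 is between its two nitrogen partners? The calculation puts 0.18 e on C8 at the reactant end of the path and -0.28 e on N1. At the saddle point it puts 0.33 e on C8 at the transition state and -0.55 e on N1.

Now we need energies, and a convention for them: energies are given in electronic energy at M06-2X/def2-TZVP//B3LYP-D3(BJ)/def2-SVP in the gas phase, unless something else is named, and a barrier is counted from the minimum at the reactant end of the path. For the step as a whole the calculation gives a reaction energy of 57.4 kcal/mol in electronic energy between the minima at the two ends of the path at M06-2X/def2-TZVP//B3LYP-D3(BJ)/def2-SVP in the gas phase. For the climb it gives a barrier of 92.1 kcal/mol in electronic energy above the minimum at the reactant end of the path at M06-2X/def2-TZVP//B3LYP-D3(BJ)/def2-SVP in the gas phase.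

That leaves the verdicts, item by item. On the height: the blind forecast of 80.0 kcal/mol for the barrier in electronic energy above the minimum at the reactant end of the path at M06-2X/def2-TZVP//B3LYP-D3(BJ)/def2-SVP in the gas phase came out 12.1 kcal/mol too low. On the new bond: the blind forecast of 1.80 Å for C8-N7 at the transition state came out 0.07 Å too short, which counts as a hit. On the old bond: the forecast of 1.95 Å for N1-C8 came out 0.09 Å too short, which counts as a hit. On where the saddle point lies along the path: the blind forecast that the transition state would be late does not hold: the saddle point is central.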